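Which bonds change when these two molecules react, and how high is the way over?

Let us begin at the reactant end of the path, with the two partners as drawn on the left: `C/[N+:8]([CH2-:7])=[CH:2]/c1ccc(F)cc1.FC(F)(F)[CH:5]=[CH2:1]>>C[N:8]1[CH2:7][C@H:5](C(F)(F)F)[CH2:1][C@H:2]1c1ccc(F)cc1`. Read that left side atom by atom. The first partner, `[CH2-:7]/[N+:8](C)=[CH:2]\c1ccc(F)cc1`, has its centre at N8, which carries a methyl group and the positive charge. N8 is joined to C7, a methylene end that carries the negative charge, and by a double bond to C2. C2 carries a hydrogen and a fluorinated benzene ring. The second partner, `[CH2:1]=[CH:5]C(F)(F)F`, is a small alkene: C5 carries the trifluoromethyl group and a double bond to C1, a methylene end.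

The step drawn here, read from left to right, is a 1,3-dipolar cycloaddition of an azomethine ylide to an alkene.

Now read the right side. Two bonds form, C2-C1 and C7-C5. A ring of five atoms closes through N8, C7, C5, C1 and C2, with the methyl group still on N8, the trifluoromethyl group on C5 and the fluorinated benzene ring on C2. C2-N8 drops to a single bond, and C1-C5 drops to a single bond. The drawing leaves open where the highest point of the path stands and how the two new bonds share the work. The shape at the transition state is endo, with the trifluoromethyl group as the reference group.

Two conventions will serve us from here on. Unless something else is named, an energy here is an electronic energy at B3LYP-D3(BJ)/def2-SVP in the gas phase and a barrier is counted from the complex of the two partners. By bond order is meant the Wiberg bond order in the IAO basis.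

The two bonds to watch are C2-C1 and C7-C5. 25% into the stretch of the path in which the bonds change, the electronic energy at B3LYP-D3(BJ)/def2-SVP in the gas phase stands at 2.0 kcal/mol above the complex of the two partners; C2-C1 is 2.51 Å long (bond order 0.21), C7-C5 is 2.54 Å long (0.19).

Where does the transition state lie? 30% of the stretch of the path in which the bonds change lies before the transition state.

And how far have the bond changes come there? Judged by how far the bond changes have come at the transition state, 21% on average (under 40% early, over 60% late), the transition state is early; the per cent of the stretch says where it lies on the way, which is another measure.

The climb to that saddle point comes out as a 2.1 kcal/mol barrier above the complex of the two partners, in electronic energy at B3LYP-D3(BJ)/def2-SVP in the gas phase. Beside it stands a 2.5 kcal/mol barrier above the complex of the two partners, in electronic energy at ωB97M-V/def2-TZVP//B3LYP-D3(BJ)/def2-SVP in the gas phase.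

Which of the two new bonds has come further at the saddle point? C2-C1 and C7-C5 are about equally far along at the transition state.

And over the whole stretch, do they change together or one after the other? Along the path C2-C1 and C7-C5 change together.

Turn once more to C2-C1 and C7-C5. 52% into the stretch of the path in which the bonds change, the electronic energy at B3LYP-D3(BJ)/def2-SVP in the gas phase stands at 1.7 kcal/mol below the complex of the two partners; C2-C1 is 2.22 Å long (bond order 0.50), C7-C5 is 2.21 Å long (0.48).

At 52% of that stretch the path is not yet at its end: the energy there lies 54.3 kcal/mol above the minimum at the product end of the path. The whole path carries a -56.0 kcal/mol reaction energy between the minima at the two ends of the path, in electronic energy at B3LYP-D3(BJ)/def2-SVP in the gas phase. For steps of this kind the more reliable ωB97M-V/def2-TZVP puts the reaction energy about 9 kcal/mol lower than B3LYP-D3(BJ)/def2-SVP does, which would make it about -65 kcal/mol for this step.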